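`C=C[N:8]=[N+:3]=[N-:5].c1cncc(C[C:4]#[CH:7])c1>>C=C[n:8]1[n:3][n:5][cH:7][c:4]1Cc1cccnc1`

`C=C[N:8]=[N+:3]=[N-:5].FC(F)(F)C[C:4]#[CH:7]>>C=C[n:8]1[n:3][n:5][cH:7][c:4]1CC(F)(F)F`

Each of the two reactions drawn here, read from left to right, is a 1,3-dipolar cycloaddition of an azide to an alkyne.

Both reactions share one dipole, vinyl azide, in which the vinyl group stands on N8, N3 is the central nitrogen and N5 the terminal one. Both also share the reacting part of the partner, a terminal alkyne whose triple bond joins C4 to C7, with C7 carrying the hydrogen and C4 carrying a methylene group. In each reaction two new bonds form, N8-C4 and N5-C7, and the drawing shows none breaking. N3-N5 and C4-C7 remain as links of the new ring. The partners differ in one group, the one on that methylene. In the 3-pyridyl member it is a six-membered ring with one nitrogen, and in the trifluoromethyl member it is a carbon bearing three fluorines. C4 gains a bond, the methylene stands next to C4, and the changed group lies one atom further off. Each product holds a five-membered ring of three nitrogens and two carbons. On that ring the vinyl group remains on N8, C7 keeps its hydrogen, and C4 keeps the methylene with the changed group.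

At 1.0 kcal/mol or less a gap counts as too close to call; all barriers here come from one level, B3LYP-D3(BJ)/def2-SVP, in the gas phase; each structure is optimised at B3LYP-D3(BJ)/def2-SVP, and the harmonic frequencies are computed on it at the same level; both members' barriers are counted from the separated molecules; to get the zero-point-corrected energy, the harmonic vibrations' zero-point energy is added to the electronic energy.

In electronic energy one finds a barrier of 12.0 kcal/mol for the 3-pyridyl member and of 13.9 kcal/mol for the trifluoromethyl member; between the two lies a gap of 1.9 kcal/mol, the 3-pyridyl member being the lower.

The 3-pyridyl member's barrier stands at 12.7 kcal/mol and the trifluoromethyl member's at 14.4 kcal/mol in the zero-point-corrected energy, a gap of 1.7 kcal/mol with the 3-pyridyl member as the lower.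

With the change of the kind of energy the 3-pyridyl member's barrier moves by +0.7 kcal/mol and the trifluoromethyl member's by +0.5 kcal/mol; the gap between the two, counted as the trifluoromethyl member's barrier less the 3-pyridyl member's, changes from +1.9 kcal/mol to +1.7 kcal/mol, by 0.2 kcal/mol.

For the 420 pairs counted in this class, which 327 reactions make up, by size, the median move is 0.7 kcal/mol for a barrier and 0.1 kcal/mol for a gap, and eight gaps of ten move by 0.2 kcal/mol or less; 226 of the pairs have a gap that is called in electronic energy: in the zero-point-corrected energy the order is kept in 208 of these, turned round in none and too close to call in 18; this pair is one of those counted.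

With a further pair of the class in view, the gap in the zero-point-corrected energy is usually found within 0.2 kcal/mol of the gap in electronic energy; a single barrier is another matter: its median move, 0.7 kcal/mol, is at least twice the gap's, 0.1 kcal/mol; how true the harmonic treatment is lies outside these numbers.

This pair's gap moves by 0.2 kcal/mol, within the 0.2 kcal/mol that eight of ten keep; the order of the two holds, with the 3-pyridyl member the lower in electronic energy as in the zero-point-corrected energy.

How often such an estimate holds was counted on some computed cases of the class; for further cases it may hold less often.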